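`C[N+:9]([C-:2](c1c(F)c(F)c(F)c(F)c1F)[CH:4]=[CH2:1])=[CH2:5]>>C[N:9]1[C:2](c2c(F)c(F)c(F)c(F)c2F)=[CH:4][CH2:1][CH2:5]1`

`C[Si](C)(C)[C-:2]([CH:4]=[CH2:1])[N+:9](C)=[CH2:5]>>C[Si](C)(C)[C:2]1=[CH:4][CH2:1][CH2:5][N:9]1C`

Taken from left to right as drawn, each of the two reactions is a 1,5-electrocyclisation of a C-vinyl azomethine ylide.

In both reactions the left-hand side holds the same five-atom chain, C1, C4, C2, N9, C5, with a methyl group on N9. There, C1 and C4 form a vinyl unit with C1 as its methylene end, N9 is joined to C5 by a double bond and bears the formal positive charge, and C2, between C4 and N9, bears the formal negative charge. The right-hand side of each reaction is an uncharged molecule with a five-membered ring that contains one nitrogen atom. The ring atoms are N9, C2, C4, C1 and C5, in that sequence. The new bond is C5-C1, a single bond that joins the two ends of the chain and closes the ring. N9-C5 drops to a single bond, C4-C1 drops to a single bond, and C2-C4 rises to a double bond. No pair of atoms joined on the left-hand side comes apart. The one group that changes is the substituent on C2: the pentafluorophenyl member has a pentafluorophenyl group there, bound through a ring carbon, and the trimethylsilyl member has a trimethylsilyl group, bound through silicon. On the left-hand side this group sits on the formally negative C2, an atom whose bonds change. On the right-hand side it sits on that same atom, now a ring carbon and one end of the C2-C4 double bond. Between C2 and each of C1 and C5 lies one atom.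

Neither the kind of energy nor the medium changes: each number is an electronic reaction energy in the gas phase; the four numbers rest on the structures optimised at B3LYP-D3(BJ)/def2-SVP; either member's reaction energy is a difference between the reactant and the product, each at its lowest located minimum: right-hand side less left-hand side; a difference of 1.0 kcal/mol or less is too close to call; above that, the lower reaction energy is the more negative or less positive one. At B3LYP/def2-SVP the reaction energy of the pentafluorophenyl member is -36.3 kcal/mol and that of the trimethylsilyl member -41.7 kcal/mol; the trimethylsilyl member's reaction energy is the lower of the two, by 5.4 kcal/mol. At B3LYP-D3(BJ)/def2-SVP, -35.5 kcal/mol is computed as the reaction energy of the pentafluorophenyl member, -41.0 kcal/mol as that of the trimethylsilyl member; the two differ by 5.5 kcal/mol, with the trimethylsilyl member the lower. The difference, the trimethylsilyl member's reaction energy less the pentafluorophenyl member's, is what a formal exchange would cost or give: the trimethylsilyl member's reaction forwards together with the pentafluorophenyl member's backwards. The shifts from B3LYP/def2-SVP to B3LYP-D3(BJ)/def2-SVP are +0.8 kcal/mol (the pentafluorophenyl member) and +0.7 kcal/mol (the trimethylsilyl member); the difference was -5.4 kcal/mol and becomes -5.5 kcal/mol: a change of 0.1 kcal/mol. In this class, where 154 pairs of 112 reactions are counted, a reaction energy shifts by 0.6 kcal/mol in the median, a difference by 0.2 kcal/mol (sizes only); eight in ten differences change by 0.8 kcal/mol at most; ranking is possible at B3LYP/def2-SVP for 129 pairs: at B3LYP-D3(BJ)/def2-SVP the ranking comes out the same in 126, opposite in none, too close to call in 3; the pairs counted for the class include this pair. Looking ahead to the next pair of this class, the difference at B3LYP/def2-SVP serves as the estimate at B3LYP-D3(BJ)/def2-SVP, to within 0.8 kcal/mol eight times out of ten; the ranking is kept in 126 of 129 ranked pairs; one reaction energy alone shifts by 0.6 kcal/mol in the median, at least double the 0.2 kcal/mol of a difference; the counts compare one setting with the other and give no verdict on either level. This pair's own difference changes by 0.1 kcal/mol between the two settings, within the rule's 0.8 kcal/mol; the ranking is the same both times: the trimethylsilyl member lies lower at B3LYP/def2-SVP and at B3LYP-D3(BJ)/def2-SVP.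

How often such an estimate holds was counted on some computed cases of the class; for further cases it may hold less often.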